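Let us put the step on the board and read it slowly: `[CH:9]#[N+:1][CH2-:7].C1CC([CH:6]=[CH2:8])C1>>C1CC([C@H:6]2[CH2:7][N:1]=[CH:9][CH2:8]2)C1`. We have two bonds to make, C9-C8 and C7-C6, and nothing drawn here has to be broken outright. C8-C6 drops to a single bond, and N1-C9 drops from a triple to a double bond.

Take the two molecules one at a time. In `[CH:9]#[N+:1][CH2-:7]` we have three heavy atoms in a row: C9, N1 and C7. N1 stands in the middle and carries the formal positive charge, C7 is a methylene end with the formal negative charge, and C9 bears one hydrogen and is triple-bonded to N1. In `C1CC([CH:6]=[CH2:8])C1` the double bond runs between C6 and C8. C8 is the terminal methylene, and C6 carries the substituent. That substituent is a four-membered carbon ring, and none of its ring bonds is drawn as changing.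

On the right, `C1CC([C@H:6]2[CH2:7][N:1]=[CH:9][CH2:8]2)C1` has a ring closed through C6, C7, N1, C9 and C8, so each end of the three-atom row has picked up one carbon of the double bond: C9 is joined to C8, and C7 to C6. C6 keeps the carbon ring as its substituent.

The step drawn here, read from left to right, is a 1,3-dipolar cycloaddition of a nitrile ylide to an alkene.

Now we want numbers, and we fix what they mean. For the energies we agree that unless something else is named, an energy here is an electronic energy at B3LYP-D3(BJ)/def2-SVP in the gas phase and a barrier is counted from the complex of the two partners. By bond order is meant the Wiberg bond order in the IAO basis. Along the path the bonds change in one stage.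

We turn to the atoms C9, C8, C7 and C6. In the calculation, 3% of the way along the stretch of the path in which the bonds change, the electronic energy at B3LYP-D3(BJ)/def2-SVP in the gas phase lies 5.2 kcal/mol above the complex of the two partners; C9-C8 measures 2.79 Å (bond order 0.06), C7-C6 measures 2.86 Å (0.05).

Where does the transition state lie? The transition state is reached at 36% of the stretch of the path in which the bonds change.

How high does that point stand? For its height the calculation finds a barrier that comes to 9.8 kcal/mol in electronic energy above the complex of the two partners at B3LYP-D3(BJ)/def2-SVP in the gas phase. Beside it stands a barrier that comes to 11.7 kcal/mol in electronic energy above the complex of the two partners at ωB97M-V/def2-TZVP//B3LYP-D3(BJ)/def2-SVP in the gas phase.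

Is this transition state early or late? Early or late is judged here by the bond orders: on average the two forming bonds have come 25% of their way at the transition state (early under 40%, late over 60%), which makes it early; the place on the way, in per cent of the stretch, is a second measure.

We walk on along the path and come back to C9 and C8, and to C7 and C6. On the computed path, 50% of the way along the stretch of the path in which the bonds change, the electronic energy at B3LYP-D3(BJ)/def2-SVP in the gas phase lies 6.6 kcal/mol above the complex of the two partners; C9-C8 measures 2.22 Å (bond order 0.46), C7-C6 measures 2.33 Å (0.44). The path goes on beyond the point at 50% of that stretch: the energy there is still 72.5 kcal/mol above the minimum at the product end of the path. The step has, in the calculation, a reaction energy of -65.9 kcal/mol in electronic energy between the minima at the two ends of the path at B3LYP-D3(BJ)/def2-SVP in the gas phase. With the geometries unchanged, a better level, ωB97M-V/def2-TZVP, gives this step a reaction energy of -72.9 kcal/mol.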